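`N#CC/[C:8]([CH2:5]C#N)=[O+:6]/[O-:4]`

Straight from the drawing: C8 carries two cyanomethyl groups, and C5 is the methylene carbon of one of them, with a cyano group and two hydrogens, H5 among them. C8 is double-bonded to O6, which bears the positive formal charge, and O6 is bonded to O4, which bears the negative one. The reaction as drawn: `N#CC/[C:8]([CH2:5]C#N)=[O+:6]/[O-:4]>>N#CC/[C:8](=[CH:5]\C#N)[O:6][OH:4]`. As drawn, from left to right, this step is a 1,4-shift of a hydrogen from the syn alkyl group of a carbonyl oxide to its end oxygen. The reactant is that carbonyl oxide, and the product is a vinyl hydroperoxide, free of formal charges. H5 passes from C5 to O4: the H5-C5 bond breaks and the H5-O4 bond forms. C5-C8 rises to a double bond, and C8-O6 drops to a single bond. In the product, C5 is a vinyl carbon bearing one hydrogen and the cyano group, and O4 bears the former H5 at the end of the hydroperoxide. A solvent model enters by single points alone, on the geometries optimised in the gas phase; each barrier stands above the reactant at its lowest located minimum; all barriers rest on electronic energies from B3LYP-D3(BJ)/def2-SVP. This step has a barrier of 11.1 kcal/mol in the gas phase and one of 11.8 kcal/mol in a conductor-like polarizable continuum model of toluene, a shift of +0.7 kcal/mol with the change of medium. Across the 62 steps counted in this class, the barrier shifts by a median of +1.0 kcal/mol, in eight of ten steps by +0.5 kcal/mol to +1.6 kcal/mol; this step, itself counted, lies within that span. When a further step of the class is taken up, add 1.0 kcal/mol to its barrier in the gas phase to estimate the one in the conductor-like model of toluene; that estimate has a margin of 0.6 kcal/mol, the farthest that the span runs from its median; what the margin covers is the shift's spread among the counted steps, not a model's error; more than half of the median shift is margin here (0.6 kcal/mol of 1.0 kcal/mol): the direction carries to a further step, the size much less so. Worked through for this step, 11.1 kcal/mol plus 1.0 kcal/mol equals 12.1 kcal/mol; computed in the conductor-like model of toluene, the barrier is 11.8 kcal/mol, and that leaves 0.3 kcal/mol, inside the margin; without the 1.0 kcal/mol of the rule the gap is 0.7 kcal/mol.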